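The bonds to make and break stand in the drawing, so I start there: `CCOC1(OCC)C[C:3]([C:1](=[O:8])[O-:5])([N+:4](=[O:9])[O-:7])C1>>CCOC1(OCC)C[C:3](=[N+:4]([O-:9])[O-:7])C1.[C:1](=[O:8])=[O:5]`. C1-C3 has to break. That is the one bond that goes, and no bond forms between atoms that were apart.

Now the reactant. It holds a four-membered carbon ring. One ring carbon carries two ethoxy groups. The ring carbon opposite it is C3. C3 bears two groups: the carboxylate, with C1, O5 and O8, and the nitro group, with N4, O7 and O9. The negative charge of the carboxylate sits on O5 as drawn. N4 is positive and O7 is negative.

The step drawn here, read from left to right, is a loss of carbon dioxide from a nitroacetate anion.

On the right, C1 stands between O5 and O8 as a separate molecule. C3 stays in the ring, now joined to N4 by a double bond. The drawing asks for three changes beside the break. C3-N4 rises to a double bond. O5-C1 rises to a double bond. N4-O9 drops to a single bond, and O9 carries a negative charge there.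

I take the path from the reactant end toward the product end, one question at a time. Along the path the bonds change in one stage. I need numbers on these atoms now. Here the level is B3LYP-D3(BJ)/ma-def2-SVP (with p functions on hydrogen) in a conductor-like polarizable continuum model of water, energies are told in electronic energy and a barrier is measured from the minimum at the reactant end of the path, save where something else is named; the geometries were optimised in that medium too. Bond orders are Wiberg bond orders in the IAO basis and charges are IAO charges.

C1-C3 is the bond to watch: the point at 24% of the stretch of the path in which the bonds change has an electronic energy at B3LYP-D3(BJ)/ma-def2-SVP (with p functions on hydrogen) in a conductor-like polarizable continuum model of water of 5.9 kcal/mol above the minimum at the reactant end of the path, with 1.81 Å for C1-C3 (bond order 0.68).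

Where does the transition state lie? The transition state lies at 71% of the stretch of the path in which the bonds change.

How far has C1-C3 changed in bond order there? At the transition state the breaking bond stands at 77% of its change in bond order; under 40% counts as early and over 60% as late, so it is late; the per cent of the stretch measures something else, the place on the way.

At what place on the path does C1-C3 stand at the midpoint of its change? C1-C3 reaches half of its change at 48% of the stretch of the path in which the bonds change.

How high is the climb to the transition state? The climb comes out as a 15.5 kcal/mol barrier in electronic energy above the minimum at the reactant end of the path at B3LYP-D3(BJ)/ma-def2-SVP (with p functions on hydrogen) in a conductor-like polarizable continuum model of water. Beside it stands a 19.7 kcal/mol barrier in electronic energy above the minimum at the reactant end of the path at ωB97M-V/def2-TZVP//B3LYP-D3(BJ)/ma-def2-SVP (with p functions on hydrogen) in a conductor-like polarizable continuum model of water.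

I go on with C1-C3: the point at 96% of the stretch of the path in which the bonds change has an electronic energy at B3LYP-D3(BJ)/ma-def2-SVP (with p functions on hydrogen) in a conductor-like polarizable continuum model of water of 13.9 kcal/mol above the minimum at the reactant end of the path, with 2.58 Å for C1-C3 (bond order 0.06). From the point at 96% of that stretch the energy has 3.2 kcal/mol yet to fall to the minimum at the product end of the path. For the step as drawn, the calculation gives a reaction energy of 10.7 kcal/mol in electronic energy between the minima at the two ends of the path at B3LYP-D3(BJ)/ma-def2-SVP (with p functions on hydrogen) in a conductor-like polarizable continuum model of water.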